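Let us begin with what the forecaster could see, and what not. It saw the two drawn structures, `[H]/[N:9]=[C:3](/C)[O:6][CH:8]1CC1` and `C[C:3]([NH:9][CH:8]1CC1)=[O:6]`, and it was told which bonds change. It saw no number of any calculation. You are in the same position for the next few minutes, so read the drawings with me.

What is there to read? In the reactant the cyclopropyl carbon C8 is bonded to O6, O6 is bonded to C3, and C3 is double-bonded to N9, which carries one hydrogen. C3 also bears a methyl group. In the product C8 is bonded to N9, and C3 is double-bonded to O6. Between the two drawings N9-C8 forms and O6-C8 breaks. C3-O6 rises to a double bond, and C3-N9 drops to a single bond. Count the reacting atoms: C8, O6, C3 and N9 make a ring of four.

How did the forecaster argue from that? The forecaster pictured C8 bridging O6 and N9 at once in that small ring, and it reasoned that this would force acute angles at C3 and at C8. The forecaster thought that a cyclopropyl carbon would be a reluctant partner for such a displacement. It reasoned that some tolerance for positive charge on that carbon might help, and that the lone pair on nitrogen should be a reasonable nucleophile, but it judged that neither would remove the cost of the tight ring. A costly climb was therefore expected. On the look of the transition state, the forecaster reasoned that the gain in stability from reactant to product should pull the saddle point toward the reactant side, but it concluded that the four-centre geometry would keep both partial bonds alike in length. The forecaster concluded that the transition state should be central, and the forming bond was expected to be the slightly longer of the two.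

Now to the calculation.

Bond orders (Wiberg, IAO basis) and IAO charges are ours, at B3LYP-D3(BJ)/def2-SVP on the geometries of the data set of Grambow, Pattanaik and Green, as is any energy named at that level. The saddle point and the energies at ωB97X-D3/def2-TZVP are that set's own: electronic energies in the gas phase, each side as the set optimised it. The set checked that the motion of the imaginary mode fits the bonds that change, and it reports no path followed down from the saddle point.

What does the saddle point look like? The calculation gives lengths of 2.06 Å for N9-C8 and 1.99 Å for O6-C8 at the transition state. For reference, it gives an O6-C8 distance of 1.40 Å in the reactant and an N9-C8 distance of 1.43 Å in the product. The bond orders in the four-membered ring are next: the calculation gives an N9-C8 bond order of 0.42 at the transition state and an O6-C8 bond order of 0.40. On how far each has come: N9-C8 has made 41% of its change in bond order, and O6-C8 has made 58% of its change in bond order. For the pair: the two forming and breaking bonds have made 50% of their change in bond order on average. The other two ring bonds show a C3-O6 bond order of 1.36 and a C3-N9 bond order of 1.56.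

Does charge gather on the cyclopropyl carbon? The calculation puts 0.07 e on C8 in the reactant and 0.08 e on C8 at the transition state.

How high is the climb? The calculation gives a 59.9 kcal/mol barrier above the reactant. For the two sides it gives a -21.8 kcal/mol reaction energy. The way back has a reverse barrier of 81.7 kcal/mol above the product.

You now have both halves, so take the items one by one. On the barrier: the blind forecast of 58.0 kcal/mol for the barrier lies 1.9 kcal/mol under the calculated value and counts as a hit. On the forming bond: the blind forecast of 2.05 Å for N9-C8 at the transition state is 0.01 Å shorter than the calculated value and counts as a hit. On the breaking bond: the forecast of 1.95 Å for O6-C8 is 0.04 Å shorter than the calculated value and counts as a hit. On the position of the saddle point: the blind forecast that the transition state would be central holds: the transition state is central.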